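`C[C:9](N)=[CH2:4].N=[C:5]=[CH:1][CH3:8]`

On the reacting carbon C9 of the enamine `[CH2:4]=[C:9](C)N` sit an amino group and a methyl group, and its double bond runs to the unsubstituted methylene end C4; the ketenimine `[CH3:8][CH:1]=[C:5]=N` has C5 as its central carbon, doubly bonded to a nitrogen that carries one hydrogen and doubly bonded to C1, while C1 bears one hydrogen and the methyl carbon C8, one of whose hydrogens is H8. The step as a whole is drawn `C[C:9](N)=[CH2:4].N=[C:5]=[CH:1][CH3:8]>>[H]/N=[C:5](/[CH:1]=[CH2:8])[C:9](C)(N)[CH3:4]`. The bonds that change in this step: a carbon-carbon bond forms, a carbon-hydrogen bond forms, a carbon-hydrogen bond breaks, a carbon-carbon single bond becomes a double bond and two carbon-carbon double bonds become single bonds; the members of its class, steps that start from two molecules, drawn from a public data set and recomputed here, share this pattern. The sorting looks at the changing bonds and at which of them share an atom, at nothing beyond in the molecules; the members hold up to 10 non-hydrogen atoms. The C9-C5 bond forms between the carbon bearing the amino group and the central carbon of the ketenimine. In the same step the C8-H8 bond breaks and the C4-H8 bond forms, with H8 taken from the methyl group of the ketenimine to the methylene end of the enamine. The C9-C4 bond and the C5-C1 bond each drop to a single bond, and the C1-C8 bond rises to a double bond. At the saddle point C9, C4, H8, C8, C1 and C5 form a ring of six atoms. In the product `[H]/N=[C:5](/[CH:1]=[CH2:8])[C:9](C)([CH3:4])N`, C9 bears the amino group, two methyl groups, one of them C4, and C5; C5 bears the imino group and a vinyl group whose methylene end is C8. Barriers from the separated molecules, in electronic energy, in the gas phase, on geometries optimised at B3LYP-D3(BJ)/def2-SVP. At B3LYP-D3(BJ)/def2-SVP this step's barrier is 30.1 kcal/mol, at ωB97M-V/def2-TZVP 42.1 kcal/mol: a move by +12.0 kcal/mol. Over 41 steps of the class, computed alike, that change has a median of +8.4 kcal/mol; its middle eight tenths run from +7.5 kcal/mol to +10.1 kcal/mol: this step lies over the upper end of that span. For a next step of this class computed alike, add the class's median to its barrier at B3LYP-D3(BJ)/def2-SVP and allow 1.7 kcal/mol either way for the barrier at ωB97M-V/def2-TZVP: in the class itself that held for eight of ten or more of the steps. Taken as it is, this step's barrier at B3LYP-D3(BJ)/def2-SVP misses the one at ωB97M-V/def2-TZVP by 12.0 kcal/mol; with the median added it reads 38.5 kcal/mol and misses by 3.6 kcal/mol: outside the allowance. This step is one of the 41 steps counted.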